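Start with what hangs on the reacting atoms in the drawing: `Fc1cccc([N:9]=[N+:8]=[N-:1])c1.CC(=O)[C:5]#[CH:3]>>CC(=O)[c:5]1[n:1][n:8][n:9](-c2cccc(F)c2)[cH:3]1`. As drawn, from left to right, this step is a 1,3-dipolar cycloaddition of an azide to an alkyne. The azide is a chain of three nitrogens, N9, N8 and N1. Its inner end, N9, carries a benzene ring, and that ring has a fluorine meta to the carbon bearing N9. N1 is the free end of the chain and is bonded to N8 alone. N8 bears a formal plus charge and N1 a formal minus charge, and the chain is drawn with double bonds at N9-N8 and N8-N1. The alkyne is a small ketone: a methyl group sits on the carbonyl carbon, and the carbonyl carbon is joined to C5. C5 is triple-bonded to C3, and C3 carries one hydrogen. The product is a single molecule built on a five-membered ring of C5, N1, N8, N9 and C3. Two bonds form. N9-C3 forms between the nitrogen with the benzene ring and the carbon with the hydrogen, and N1-C5 forms between the free nitrogen end and the carbon with the ketone. No pair of atoms joined on the left comes apart on the right. The product drawing has no formal charges on N8 and N1, and it shows N9-N8, N8-N1 and C3-C5 as ring bonds. In the ring, C3 stands between N9 and C5, and the atoms carrying the benzene ring and the ketone are not bonded to each other. The energies are electronic, in the gas phase; both levels are run on one set of geometries, from B3LYP-D3(BJ)/def2-SVP; by reaction energy is meant the difference between the separate, relaxed molecules of the two sides. This step's reaction energy is -74.4 kcal/mol at M06-2X/def2-TZVP and -77.5 kcal/mol at ωB97M-V/def2-TZVP: a shift of -3.1 kcal/mol. Within the class, over 427 counted steps, the same change of level shifts the reaction energy by -3.5 kcal/mol in the median, by -4.5 kcal/mol to -3.1 kcal/mol in eight of ten; among those counted, this step lies at the upper end of that span. For a further step of this class, the reaction energy at ωB97M-V/def2-TZVP is estimated as the one at M06-2X/def2-TZVP less 3.5 kcal/mol, with a margin of 1.0 kcal/mol, that span's farthest reach from its median; the margin tells how well the one level can stand in for the other in this class, not how accurate either is. This step by the rule: -74.4 kcal/mol less 3.5 kcal/mol comes to -77.9 kcal/mol; the value computed at ωB97M-V/def2-TZVP is -77.5 kcal/mol; the difference, 0.4 kcal/mol, is inside the margin.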